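In `Cl[C:8](=[CH2:6])/[CH:11]=[CH:5]\[CH:1]=[CH:10]/[CH2:9]c1ccccc1>>Cl/[C:8]([CH3:6])=[CH:11]/[CH:5]=[CH:1]\[CH:10]=[CH:9]\c1ccccc1`, the bond H9-C6 forms and the bond H9-C9 breaks. The step drawn here, read from left to right, is a [1,7]-sigmatropic hydrogen shift.

What is the reactant? `[CH2:6]=[C:8](Cl)/[CH:11]=[CH:5]\[CH:1]=[CH:10]/[CH2:9]c1ccccc1` is an open chain of seven carbon atoms, running C6, C8, C11, C5, C1, C10, C9, with a phenyl group on C9. The chain holds three double bonds in conjugation: C8-C6, C5-C11 and C10-C1. The double bonds C5-C11 and C10-C1 are both drawn cis.

What sits at the reacting atoms? C9, the carbon that gives up H9, is a saturated carbon. It bears two hydrogens, one of them H9, along with the phenyl group and its bond to C10. C6, the carbon that receives H9, is the methylene end of the chain, with two hydrogens and a double bond to C8. C8 carries the chlorine atom.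

What happens to the bonds between those two ends? Each bond along the chain changes. C8-C6 drops to a single bond, and C11-C8 rises to a double bond. C5-C11 drops to a single bond, and C1-C5 rises to a double bond. C10-C1 drops to a single bond, and C9-C10 rises to a double bond.

What is new in the product? In `[CH3:6]\[C:8](Cl)=[CH:11]/[CH:5]=[CH:1]\[CH:10]=[CH:9]\c1ccccc1`, C6 is a methyl carbon bearing the former H9, and C9 is an alkene carbon bearing one hydrogen and the phenyl group. The chlorine atom now stands on a double bond, the one between C8 and C11.

Counted from the reactant at its lowest located minimum: electronic energies, gas phase, geometries from B3LYP-D3(BJ)/def2-SVP throughout. -2.3 kcal/mol: by so much this step's barrier moves from B3LYP/def2-SVP, 17.3 kcal/mol, to B3LYP-D3(BJ)/def2-SVP, 15.0 kcal/mol. Its class, 210 steps computed alike, has a median of -2.5 kcal/mol for that change, with eight of ten from -4.8 kcal/mol to -1.0 kcal/mol: this step lies inside that span. Add the class's median to a barrier at B3LYP/def2-SVP: in eight of ten or more of these steps the sum lay within 2.3 kcal/mol of the barrier at B3LYP-D3(BJ)/def2-SVP; on a next step of the class allow for as much. On this step itself 17.3 kcal/mol with the median added gives 14.8 kcal/mol, 0.2 kcal/mol from the 15.0 kcal/mol at B3LYP-D3(BJ)/def2-SVP: within that allowance; with nothing added the two barriers lie 2.3 kcal/mol apart; this step is one of the 210 steps counted.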